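`Cl[C:5]1=[CH:3]C[CH:8]=[CH:7]1.C/[N:9]=[CH:6]/c1ccccc1Cl`

Two bonds have to form, C3-C6 and C8-N9, in `Cl[C:5]1=[CH:3]C[CH:8]=[CH:7]1.C/[N:9]=[CH:6]/c1ccccc1Cl>>C[N:9]1[C@H:8]2C[C@H:3]([C:5](Cl)=[CH:7]2)[C@@H:6]1c1ccccc1Cl`. No bond is drawn as breaking outright. I read the left side now. `Cl[C:5]1=[CH:3]C[CH:8]=[CH:7]1` is a five-membered ring with two double bonds. C3 is double-bonded to C5, and C5 bears the chlorine. C7 is double-bonded to C8. C5 and C7 are joined by a single bond, and a methylene carbon links C3 and C8. So the two ends of the diene are C3 and C8. In `C/[N:9]=[CH:6]/c1ccccc1Cl`, N9 is double-bonded to C6. N9 carries a methyl group, and C6 carries the chlorophenyl ring. C3 has to reach C6, and C8 has to reach N9. The rest I can read off the drawing. C3-C5 drops to a single bond. C7-C8 drops to a single bond. C6-N9 drops to a single bond. C5-C7 rises to a double bond. That gives `C[N:9]1[C@@H:8]2[CH:7]=[C:5](Cl)[C@@H:3](C2)[C@@H:6]1c1ccccc1Cl`, and there the methylene carbon has become a bridge between C3 and C8.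

As drawn, from left to right, this step is a hetero-Diels-Alder reaction of a diene with a heterodienophile.

The saddle point and the minima on both sides were optimised at B3LYP-D3(BJ)/def2-SVP. At the saddle point the reacting atoms form a ring of six atoms, and the shape is endo. Every other level here is a single point on those geometries. So I have three questions. How high is the barrier? What is the reaction energy? How far does each number differ from level to level? I start from the geometry's own level and then take the others one at a time.

Unless something else is named, an energy here is an electronic energy at B3LYP-D3(BJ)/def2-SVP in the gas phase and a barrier is counted from the separated molecules. For this step the calculation gives a barrier of 16.0 kcal/mol above the separated molecules, in electronic energy at B3LYP-D3(BJ)/def2-SVP in the gas phase. Between the two sides stands a reaction energy that comes to -16.4 kcal/mol between the separate, relaxed molecules of the two sides, in electronic energy at B3LYP-D3(BJ)/def2-SVP in the gas phase.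

Next I take B3LYP/def2-SVP. Here the step has a barrier of 31.2 kcal/mol above the separated molecules, in electronic energy at B3LYP/def2-SVP//B3LYP-D3(BJ)/def2-SVP in the gas phase. The two sides are separated by a reaction energy that comes to -3.5 kcal/mol between the separate, relaxed molecules of the two sides, in electronic energy at B3LYP/def2-SVP//B3LYP-D3(BJ)/def2-SVP in the gas phase. I note the shift. With B3LYP-D3(BJ)/def2-SVP as the reference, B3LYP/def2-SVP//B3LYP-D3(BJ)/def2-SVP gives a barrier, counted from the separated molecules, that is 15.2 kcal/mol higher, in electronic energy in the gas phase.

Now I turn to PBE0-D3(BJ)/def2-TZVP. On the same geometries the step shows a barrier of 17.9 kcal/mol above the separated molecules, in electronic energy at PBE0-D3(BJ)/def2-TZVP//B3LYP-D3(BJ)/def2-SVP in the gas phase. For the two sides I get a reaction energy that comes to -18.8 kcal/mol between the separate, relaxed molecules of the two sides, in electronic energy at PBE0-D3(BJ)/def2-TZVP//B3LYP-D3(BJ)/def2-SVP in the gas phase. One shift remains. With B3LYP-D3(BJ)/def2-SVP as the reference, PBE0-D3(BJ)/def2-TZVP//B3LYP-D3(BJ)/def2-SVP gives a barrier, counted from the separated molecules, that is 1.9 kcal/mol higher, in electronic energy in the gas phase.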